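Problem as set: take the step `O=[N+]([O-])[c:4]1[cH:8]cc[c:5]([O:2][CH2:9][CH:7]=[CH2:6])[cH:11]1>>O=[N+]([O-])[C:4]1=[CH:8]C=C[C:5](=[O:2])[C@H:11]1[CH2:6][CH:7]=[CH2:9]`, in which the allyl group of the ether moves from oxygen onto a ring carbon. On the convention: unless something else is named, an energy here is an electronic energy at ωB97M-V/def2-TZVP on geometries from B3LYP-D3(BJ)/def2-SVP in the gas phase, and a barrier is counted from the minimum at the reactant end of the path. Wanted are the barrier and the lengths of the forming and the breaking bond at the transition state.

Solution, starting from the drawings. C9 hangs on O2, and O2 sits on ring carbon C5. C11 is the ring carbon between C5 and the nitro-bearing C4. In the product C6 is attached to C11 and O2 is a carbonyl oxygen. That means C11-C6 forms and O2-C9 breaks. The six reacting atoms make a ring at the transition state, and here it is a boat.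

How costly? The forecaster reasoned that giving up the ring's cyclic conjugation should be expensive in any case. It also thought that the nitro group next to the attacked carbon should hamper the approach and make that carbon a poorer nucleophilic partner, and that the boat should cost extra over a chair. It expected a barrier at the upper end for this kind of shift. This level gives a 43.9 kcal/mol barrier. On the height: the forecast of 37.0 kcal/mol for the barrier came out 6.9 kcal/mol too low.

What about the geometry? The forecaster expected breaking to run slightly ahead of making, since it thought the carbon-oxygen bond the weaker and more polarized one, and it placed both distances accordingly. For the new bond, the blind forecast of 2.30 Å for C11-C6 at the transition state came out 0.06 Å too long, which counts as a hit. For the bond to oxygen, the forecast of 1.95 Å for O2-C9 came out 0.25 Å too short.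

In short: a barrier of 43.9 kcal/mol at ωB97M-V/def2-TZVP//B3LYP-D3(BJ)/def2-SVP; C11-C6 at 2.24 Å and O2-C9 at 2.20 Å at the transition state.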